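The ring of atoms in which the bonds change can be read from this reaction: `[N-:4]=[N+:6]=[O:5].CC(C)(C)OC(=O)[C:8](C)=[CH2:9]>>CC(C)(C)OC(=O)[C@@:8]1(C)[N:4]=[N:6][O:5][CH2:9]1`. At the saddle point the reacting atoms N4, N6, O5, C9 and C8 form a ring of five atoms. The step drawn here, read from left to right, is a 1,3-dipolar cycloaddition of nitrous oxide to an alkene.

Which bonds must change? O5-C9 and N4-C8 are the two new bonds. Both ends of the chain N4, N6, O5 find a partner in the alkene: the terminal oxygen O5 joins the methylene end C9, and the terminal nitrogen N4 joins C8, the carbon that bears the methyl group and the ester group. C9-C8 drops to a single bond, and O5-N6 drops to a single bond as well.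

What shape does the saddle point have? It is s-cis: the non-reacting carbonyl group on C8 has its oxygen on the same side of its bond to C8 as the double bond C9-C8.

Where do the structures come from? The saddle point and the minima on both sides were optimised at B3LYP-D3(BJ)/def2-SVP, and every other level below is a single point on those structures.

What does each of those levels do to the barrier? What follows is electronic energy at B3LYP-D3(BJ)/def2-SVP in the gas phase, with each barrier counted from the separated molecules, wherever nothing else is named. Take the levels one at a time. In electronic energy in the gas phase, the change from B3LYP-D3(BJ)/def2-SVP to B3LYP/6-31G(d)//B3LYP-D3(BJ)/def2-SVP raises the barrier, counted from the separated molecules, by 3.6 kcal/mol. Next, in electronic energy in the gas phase, the change from B3LYP-D3(BJ)/def2-SVP to B3LYP-D3(BJ)/def2-TZVP//B3LYP-D3(BJ)/def2-SVP raises the barrier, counted from the separated molecules, by 3.2 kcal/mol. Last of the three, in electronic energy in the gas phase, the change from B3LYP-D3(BJ)/def2-SVP to M06-2X/def2-TZVP//B3LYP-D3(BJ)/def2-SVP raises the barrier, counted from the separated molecules, by 7.7 kcal/mol.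

How high is the barrier at each level? The calculation gives a barrier of 23.4 kcal/mol at B3LYP-D3(BJ)/def2-SVP in the gas phase, in electronic energy, above the separated molecules. The first single point has a barrier of 27.0 kcal/mol at B3LYP/6-31G(d)//B3LYP-D3(BJ)/def2-SVP in the gas phase, in electronic energy, above the separated molecules. The second has a barrier of 26.6 kcal/mol at B3LYP-D3(BJ)/def2-TZVP//B3LYP-D3(BJ)/def2-SVP in the gas phase, in electronic energy, above the separated molecules. The third has a barrier of 31.1 kcal/mol at M06-2X/def2-TZVP//B3LYP-D3(BJ)/def2-SVP in the gas phase, in electronic energy, above the separated molecules.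

And how do the two ends of the step lie, the separated molecules on one side and the cyclic product on the other? The level of the geometry has a reaction energy of -4.1 kcal/mol at B3LYP-D3(BJ)/def2-SVP in the gas phase, in electronic energy, between the separate, relaxed molecules of the two sides. The first single point has a reaction energy of -3.6 kcal/mol at B3LYP/6-31G(d)//B3LYP-D3(BJ)/def2-SVP in the gas phase, in electronic energy, between the separate, relaxed molecules of the two sides. The second has a reaction energy of -0.6 kcal/mol at B3LYP-D3(BJ)/def2-TZVP//B3LYP-D3(BJ)/def2-SVP in the gas phase, in electronic energy, between the separate, relaxed molecules of the two sides. The third has a reaction energy of -6.6 kcal/mol at M06-2X/def2-TZVP//B3LYP-D3(BJ)/def2-SVP in the gas phase, in electronic energy, between the separate, relaxed molecules of the two sides.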